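Which bonds have to be made and broken in `FC(F)(F)[C:4]([CH:6]=[C:5]=[O:9])=[O:1].C[C:8]#[CH:10]>>C[c:8]1[c:5](=[O:9])[cH:6][c:4](C(F)(F)F)[o:1][cH:10]1`? The step drawn here, read from left to right, is a [4+2] cycloaddition of an alpha-oxoketene with an alkyne to a 4H-pyran-4-one.

Which bonds are new? O1-C10 forms, joining the carbonyl oxygen of `[O:9]=[C:5]=[CH:6][C:4](=[O:1])C(F)(F)F` to the alkyne carbon of `[CH:10]#[C:8]C` that bears hydrogen. C5-C8 forms, joining the central carbon of the ketene unit to the alkyne carbon that bears the methyl group. As drawn, these two bonds form and none breaks, which leaves the bonds that stay in place but change their order.

What happens to those? C4-C6 is a single bond in the alpha-oxoketene, and it rises to a double bond in the product. O1-C4 starts as the double bond of the carbonyl group and drops to a single bond. C6-C5 starts as the first double bond of the ketene unit and drops to a single bond. C10-C8 starts as the triple bond of the alkyne and drops to a double bond. O9 is drawn doubly bonded to C5 on both sides of the arrow.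

What do the reacting atoms carry? In the alpha-oxoketene, C4 bears the trifluoromethyl group as well as O1. C6 stands between C4 and C5 and bears one hydrogen. C5 bears O9 and no hydrogen. O1 is bonded to C4 alone. In the alkyne, C8 bears the methyl group and C10 bears one hydrogen, which makes this a terminal alkyne.

What ring results? The product is `C[c:8]1[c:5](=[O:9])[cH:6][c:4](C(F)(F)F)[o:1][cH:10]1`. Its ring has six atoms, in the sequence O1, C4, C6, C5, C8, C10 and back to O1. Four of them come from the alpha-oxoketene and two from the alkyne, while O9 stands outside the ring as the carbonyl oxygen on C5. The methyl group on C8 stands next to that carbonyl group, the trifluoromethyl group on C4 stands next to the ring oxygen O1, and C10, with its hydrogen, is bonded to O1 on the other side.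

How far a bond has come means the share that it has made of its change in Wiberg bond order between the path's two ends; energies are electronic, at B3LYP-D3(BJ)/def2-SVP, in the gas phase, counted from the complex of the two partners. This step's barrier is 19.5 kcal/mol and its reaction energy -57.8 kcal/mol. The saddle point in numbers: O1-C10 2.21 Å (bond order 0.18) and C5-C8 2.08 Å (bond order 0.35).

At the saddle point the two forming bonds have come 25% of their way on the mean; its class, 244 steps computed alike, has a median of 24%, with eight of ten from 15% to 27%: this step lies inside that span. Halved at the median of their reaction energies, -58.4 kcal/mol, these steps show a median of 23% at the saddle points of the more downhill half and of 25% in the other half: in this class the bonds have come less far at the saddle points of the more downhill steps; this step is of the less downhill half. Its class beside two others computed alike, in the order of their median reaction energies; each gives that median and the median of how far the bonds have come at the saddle points: this step's class, 244 steps: -58.4 kcal/mol, 24%; a Chapman rearrangement, 126 steps: -18.7 kcal/mol, 46%; an electrocyclic ring opening of a cyclobutene, 210 steps: -9.5 kcal/mol, 45%.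

In 0 of every 100 steps of this step's class the bond that stands in O1-C10's place is further along at the saddle point than the one in C5-C8's, in 67 the other way round; in 33 the two are level or no call can be made; in this step C5-C8 is the further along. Within 9 points of the median of this step's class: there lie eight of ten or more of its steps, and so much a next step of the class has to allow for; less far the more downhill that next step is.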